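The bonds at stake are labelled in `O=[C:4]1[CH:6]=[C:9](Oc2ccccc2)[C@H:2]1F>>O=[C:4]=[CH:6]/[C:9](Oc1ccccc1)=[CH:2]/F`. C4-C2 breaks, and it is the one bond that breaks outright. No bond forms between atoms that start out unbonded. C4-C6 rises to a double bond, C9-C2 rises to a double bond, and C6-C9 drops to a single bond.

What does the starting structure contain? Its ring has four members, all of them carbon, and the compound is a cyclobutenone. C4 is the carbonyl carbon. C6 carries one hydrogen and is joined to C9 by the double bond of the ring. C9 carries the phenoxy group through its oxygen. C2 is the saturated ring carbon, with one hydrogen and one fluorine, and it is the stereocentre of the drawing. C2 is bonded to both C4 and C9.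

What comes out at the other end? An open chain of the same carbons, in the order C4, C6, C9, C2, with C4 and C2 as its two ends. C4 has two double bonds, one to its oxygen and one to C6, so that end of the chain is a ketene. C9-C2 is the alkene double bond of the product, with the phenoxy group on C9 and fluorine on C2. As drawn, fluorine and C6 stand trans across C9-C2, and the stereocentre at C2 is gone.

Which parts stay as they are? The phenyl ring is the same on both sides of the arrow, and so are the fluorine on C2, the hydrogens on C2 and C6, and the oxygen on C4. Every atom of the reactant reappears in the product, so the step is an isomerisation: one molecule goes in and one molecule comes out.

How high is the pass between these two structures?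

No structure was relaxed in a solvent: each number there rests on single points at the gas-phase geometries and is set against the gas phase; energies are electronic, at B3LYP-D3(BJ)/def2-SVP, the barrier counted from the minimum at the reactant end of the path; 0.5 kcal/mol or less counts as about the same. The calculation finds a barrier of 21.9 kcal/mol in the gas phase for the opening of this ring. With the conductor-like model, acetonitrile raises the barrier by 1.9 kcal/mol; toluene raises it by 1.0 kcal/mol. With SMD, acetonitrile raises the barrier by 2.6 kcal/mol; toluene raises it by 1.9 kcal/mol. The two continuum models part most for toluene: SMD gives a barrier 0.9 kcal/mol higher than the conductor-like model.

The charges are IAO charges. The labelled atoms are the ring carbons of the reactant as drawn, namely C4, the carbonyl carbon, C6, with its hydrogen, C9, with the phenoxy group, and C2, with its fluorine; at them C4-C2 breaks, C4-C6 and C9-C2 each rise to a double bond, and C6-C9 drops to a single bond. At the transition state the labelled atoms bear about as much charge, signs aside, as at the reactant end of the path. Of every 100 steps computed alike whose labelled atoms bear about as much charge, signs aside, at the transition state, acetonitrile in the conductor-like model lowers the barrier in 48, leaves it about the same in 35 and raises it in 17: this step is one of the 17 with the higher barrier; in SMD acetonitrile raises this step's barrier.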